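The bonds to be made and broken stand in the labelled reaction `FC(F)c1cccc[n:1]1.Clc1ccc([C:6](=[O:3])[O:7][OH:5])cc1>>FC(F)c1cccc[n+:1]1[O-:5].Clc1ccc([C:6]([OH:3])=[O:7])cc1`. As drawn, from left to right, this step is an oxidation of a pyridine at nitrogen to its N-oxide by a peracid. Two bonds form, N1-O5 and H5-O3, and two break, O5-H5 and O5-O7. One molecule is a pyridine, a six-membered ring with N1 as its single nitrogen. N1 has two ring carbons as neighbours: one bears a hydrogen, and the other bears a difluoromethyl group, whose carbon holds two fluorines and a hydrogen. The other molecule is the peracid. Its chain runs from a benzene ring through C6 to O7, O5 and H5, and a chlorine stands on the ring carbon opposite the one that bears C6. C6 holds O3 by a double bond and O7 by a single bond. O7 and O5 are joined by a single bond, and O5 carries H5 at the end of the chain. O5 passes from O7 to N1, and H5 passes from O5 to O3. In the drawn product N1 bears a formal positive charge, and O5, now bonded to N1 alone, bears a formal negative charge. On the acid side, C6-O3 drops to a single bond, and O3 holds the former H5 as a hydroxyl oxygen. O7-C6 rises to a double bond, and O7 becomes the carbonyl oxygen of the carboxylic acid. A barrier is counted from the separated molecules; the geometries are those optimised in the gas phase, and a solvent model enters by single-point energies on them; barriers are told in electronic energy, at B3LYP-D3(BJ)/def2-SVP. This step's barrier stands at 11.5 kcal/mol in the gas phase and at 7.1 kcal/mol in a conductor-like polarizable continuum model of acetonitrile; that makes a shift of -4.4 kcal/mol. With 56 steps of this class counted, eight of ten shifts lie from -5.3 kcal/mol to -3.6 kcal/mol, around a median of -4.6 kcal/mol; this step, itself counted, lies within that span. As for a further step of this class, take 4.6 kcal/mol off the value in the gas phase, and the result estimates that step's barrier in the conductor-like model of acetonitrile, plus or minus 1.0 kcal/mol, the span's greatest distance from the median; that margin is on the change of medium alone. This step's barrier by the rule is 11.5 kcal/mol less 4.6 kcal/mol, which is 6.9 kcal/mol, and the calculation in the conductor-like model of acetonitrile has 7.1 kcal/mol, so that 0.2 kcal/mol lies between the two, inside the margin; had nothing been taken off, 4.4 kcal/mol would lie between the two. With the geometries unchanged, a better level, ωB97M-V/def2-TZVP, gives this step a gas-phase barrier of 22.4 kcal/mol.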